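`N#CC[C:3](CC#N)=[S:5].Clc1ccc([C:9](=[O:4])[O:1][OH:7])cc1`

Sulfur S5 sits on the thiocarbonyl carbon C3, and C3 carries two cyanomethyl groups. In the partner, the carbonyl carbon C9 bears a para-chlorophenyl ring, is doubly bonded to O4 and singly bonded to O1, and O1 leads through the peroxide link to O7, which carries H7. The step as drawn is `N#CC[C:3](CC#N)=[S:5].Clc1ccc([C:9](=[O:4])[O:1][OH:7])cc1>>N#CC[C:3](CC#N)=[S:5]=[O:7].Clc1ccc([C:9]([OH:4])=[O:1])cc1`. As drawn, from left to right, this step is an oxidation of a thiocarbonyl compound at sulfur to a sulfine (a thiocarbonyl oxide) by a peracid. S5-O7 and H7-O4 form, and O7-H7 and O7-O1 break; C9-O4 drops to a single bond and O1-C9 rises to a double bond.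

The forecaster reasoned that the lone pairs on S5 would attack O7 along the axis of the weak O7-O1 bond. The forecaster pictured H7 moving from O7 to O4, with the leaving fragment expected to depart as the neutral acid. The forecaster expected O7-H7 to lag O7-O1 and H7 to stay closer to O7 at the saddle point. The forecaster thought the path would run in one stage. The forecaster reasoned that the cyano groups would pull density from S5 and make it a poorer nucleophile. The chlorine on the ring should help a little. A soft, polarizable sulfur should still keep the barrier moderate. The transition state should lie roughly midway, and the forecaster judged it central.

For the path itself, energies are given in electronic energy at B3LYP-D3(BJ)/def2-SVP in the gas phase, unless something else is named, and a barrier is counted from the complex of the two partners. Likewise, by bond order is meant the Wiberg bond order in the IAO basis, by charge the IAO charge. Where on the path does the saddle point stand? The transition state lies at 49% of the stretch of the path in which the bonds change. For the bonds around O7, 49% into the stretch of the path in which the bonds change, the electronic energy at B3LYP-D3(BJ)/def2-SVP in the gas phase stands at 18.6 kcal/mol above the complex of the two partners; S5-O7 is 2.11 Å long (bond order 0.48), H7-O4 is 1.60 Å long (0.17), O7-H7 is 1.02 Å long (0.69), O7-O1 is 1.84 Å long (0.50). The climb to this saddle point comes out as a 26.3 kcal/mol barrier in electronic energy above the complex of the two partners at ωB97M-V/def2-TZVP//B3LYP-D3(BJ)/def2-SVP in the gas phase. The path's own profile has an 18.6 kcal/mol barrier in electronic energy above the complex of the two partners at B3LYP-D3(BJ)/def2-SVP in the gas phase. The blind forecast of 13.0 kcal/mol for the barrier in electronic energy above the complex of the two partners at B3LYP-D3(BJ)/def2-SVP in the gas phase was 5.6 kcal/mol too low.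

Now the position of the saddle point. The blind forecast that the transition state would be central does not hold: the four forming and breaking bonds have made 29% of their change in bond order at the transition state, on average: by that measure (under 40% early, over 60% late) it is early; where it lies on the way, in per cent of the stretch, is another measure. Do the four bonds change together or one after the other? The blind forecast that the path would run in one stage holds: along the path the bonds change in one stage. O7-O1 and S5-O7 are the bonds to ask about now. O7-O1 is half changed at 49% of the stretch of the path in which the bonds change, and S5-O7 is half changed at 58% of that stretch. For the peroxide bond and its neighbour at H7, the blind forecast that O7-O1 would change before O7-H7 along the path holds: along the path O7-H7 lags behind O7-O1. O7-H7 is half changed at 86% of the stretch of the path in which the bonds change, and H7-O4 is half changed at 85% of that stretch. Along the path H7-O4 and O7-H7 change together.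

H7-O4 and O7-H7 are the bonds to read at the next point. 100% into the stretch of the path in which the bonds change, the electronic energy at B3LYP-D3(BJ)/def2-SVP in the gas phase stands at 15.7 kcal/mol below the complex of the two partners; S5-O7 is 1.66 Å long (bond order 1.13), H7-O4 is 1.01 Å long (0.68), O7-H7 is 1.56 Å long (0.17), O7-O1 is 2.24 Å long (0.04). The point at 100% of that stretch is not the path's end: its energy stands 30.0 kcal/mol above the minimum at the product end of the path. For the step, the calculation gives a -45.7 kcal/mol reaction energy in electronic energy between the minima at the two ends of the path at B3LYP-D3(BJ)/def2-SVP in the gas phase. A basis as small as def2-SVP describes oxidised sulfur poorly. This step's reaction energy is better taken from ωB97M-V/def2-TZVP, which on the same geometries gives -54.7 kcal/mol.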